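The fluoro member: `[F:5][C:3][F:2].CC(C)(F)[C:7]#[CH:8]>>CC(C)(F)[C:7]1=[CH:8][C:3]1([F:5])[F:2]`. The phenyl member: `[F:5][C:3][F:2].CC(C)(c1ccccc1)[C:7]#[CH:8]>>CC(C)(c1ccccc1)[C:7]1=[CH:8][C:3]1([F:5])[F:2]`. As drawn, from left to right, either reaction is an addition of a singlet carbene to an alkyne (a cyclopropene forms).

The single change: the fluoro member has a fluorine atom where the phenyl member has a phenyl ring, and everything else in the two drawings is the same. That group stands on the saturated carbon attached to C7, and the same carbon also carries two methyl groups. The group therefore sits next to a reacting atom, C7, and on none itself. Careful with the labels: this fluorine of the fluoro member is a separate atom from F2 and F5, which belong to the carbene.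

The carbene is difluorocarbene in both reactions, with C3 carrying F2 and F5 and nothing else. The alkyne is terminal: C8 carries the hydrogen, C7 carries the substituted carbon, and a triple bond joins the two. Two bonds form, C3-C8 and C3-C7, and no bond breaks as drawn. C8-C7 goes from a triple to a double bond and stays inside the new ring. Both products are cyclopropenes, with a three-membered ring of C3, C7 and C8. In that ring C3 is saturated and holds F2 and F5, C8 keeps its hydrogen, and C7 keeps the substituted carbon.

All barriers here come from one level, B3LYP-D3(BJ)/def2-SVP, in the gas phase; for either member a barrier is the height above the separated molecules; each structure is optimised at B3LYP-D3(BJ)/def2-SVP, and the harmonic frequencies are computed on it at the same level; gaps of 1.0 kcal/mol or less are left uncalled; the free energies are for 298.15 K, each molecule taken as an ideal gas at 1 atm; the free energy, unlike the electronic energy, counts that two separate molecules give up free motion to reach one saddle point. For the fluoro member the barrier in electronic energy is 4.8 kcal/mol, for the phenyl member it is 5.7 kcal/mol; with 0.9 kcal/mol between the two, the barriers are too close to call. The fluoro member comes to a barrier of 16.0 kcal/mol in free energy, the phenyl member to one of 17.4 kcal/mol; the gap is 1.4 kcal/mol, and the lower barrier is the fluoro member's. From electronic energy to free energy the fluoro member's barrier moves by +11.2 kcal/mol and the phenyl member's by +11.7 kcal/mol; the gap, the phenyl member's barrier less the fluoro member's, goes from +0.9 kcal/mol to +1.4 kcal/mol: a move of 0.5 kcal/mol. Taking the counted pairs of the class together, 79 pairs of 36 reactions, 11.8 kcal/mol is the median size of a barrier's move and 0.2 kcal/mol that of a gap's; eight of ten gaps move by 0.5 kcal/mol or less; 33 of the pairs have a gap that is called in electronic energy: in free energy the order is kept in 30 of these, turned round in none and too close to call in 3; this pair is one of those counted. With a further pair of the class in view, the gap in free energy is usually found within 0.5 kcal/mol of the gap in electronic energy; a barrier by itself moves by 11.8 kcal/mol in the median, at least twice as far as a gap (0.2 kcal/mol); none of these numbers says how accurate the harmonic treatment is. This pair's own move of the gap, 0.5 kcal/mol, lies within the 0.5 kcal/mol that covers eight cases of ten; the order of the two is too close to call in electronic energy and called in free energy, with the fluoro member the lower.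

How often such an estimate holds was counted on some computed cases of the class; for further cases it may hold less often.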